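Look at this molecule before anything else: `C[C:5](C)([CH2:9]C#N)[N+:8](C)(C)[O-:1]`. You are reading the labels of the methylene hydrogen path here, and C5, N8 and O1 keep these names on both paths. N8 carries a formal positive charge, and O1, bonded to it, carries a formal negative charge. Two methyl groups also sit on N8, and the fourth group on N8 is C5. What sits on C5? Two methyl groups and a methylene group, C9, and C9 carries the cyano group.

Which hydrogens are in question? Two kinds stand on the carbons next to C5: those of the methylene group and those of the methyl groups. Each kind gives one path. Take the methylene hydrogen path: `C[C:5](C)([CH2:9]C#N)[N+:8](C)(C)[O-:1]>>C[C:5](C)=[CH:9]C#N.C[N:8](C)[OH:1]`. H9 moves from C9 to O1. H9-O1 forms, H9-C9 breaks and C5-N8 breaks. C9-C5 rises to a double bond. The products are `CC(C)=CC#N` and `CN(C)O`.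

Now the methyl hydrogen path: `C[C:5](CC#N)([CH3:6])[N+:8](C)(C)[O-:1]>>C[C:5](CC#N)=[CH2:6].C[N:8](C)[OH:1]`. Here the hydrogen is H6, on C6, one of the methyl carbons on C5. H6-O1 forms, H6-C6 breaks and C5-N8 breaks. C6-C5 rises to a double bond. The products are `C=C(C)CC#N` and, once again, `CN(C)O`. The fork lies in one thing: which carbon gives up its hydrogen. On the methylene hydrogen path the new double bond stands next to the cyano group. On the methyl hydrogen path a methylene group stands between the two.

What should you expect from the structures alone? The forecaster reasoned that the carbon losing its hydrogen would carry noticeable negative charge at the transition state. It expected that a cyano group directly on that carbon would stabilize this charge strongly. It thought that H9 would be far more willing to leave than a hydrogen on a methyl group. The forecaster reasoned that the double bond from C9 would be conjugated and more highly substituted, and that part of this stabilization would be felt at the transition state. The forecaster expected that the methylene hydrogen path would have the lower barrier. It guessed a size for the gap as well.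

Here the level is ωB97M-V/def2-TZVP//B3LYP-D3(BJ)/def2-SVP in the gas phase, energies are told in electronic energy and a barrier is measured from the reactant at its lowest located minimum, save where something else is named. Now the two barriers. The blind forecast that the methylene hydrogen path would have the lower barrier holds: the barrier in electronic energy above the reactant at its lowest located minimum at ωB97M-V/def2-TZVP//B3LYP-D3(BJ)/def2-SVP in the gas phase on the methylene hydrogen path, 17.2 kcal/mol, is lower than that on the methyl hydrogen path, 26.7 kcal/mol. On the size of the gap, the blind forecast of 4.0 kcal/mol for the gap by which the methylene hydrogen path would lie below the other, both barriers taken in electronic energy above the reactant at its lowest located minimum at ωB97M-V/def2-TZVP//B3LYP-D3(BJ)/def2-SVP in the gas phase, came out 5.5 kcal/mol too small.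

Set the two paths side by side: the barrier in electronic energy above the reactant at its lowest located minimum at ωB97M-V/def2-TZVP//B3LYP-D3(BJ)/def2-SVP in the gas phase of the methylene hydrogen path lies 9.5 kcal/mol below that of the methyl hydrogen path, and the methylene hydrogen path is favoured over the methyl hydrogen path, of the paths computed. Next to these stand two further barriers: the barrier in electronic energy above the reactant at its lowest located minimum at B3LYP-D3(BJ)/def2-SVP in the gas phase on the methyl hydrogen path, 17.3 kcal/mol, is higher than that on the methylene hydrogen path, 10.9 kcal/mol. And the overall energy of each reaction? The reaction energy in electronic energy between the separate, relaxed molecules of the two sides at ωB97M-V/def2-TZVP//B3LYP-D3(BJ)/def2-SVP in the gas phase on the methylene hydrogen path, 0.9 kcal/mol, is lower than that on the methyl hydrogen path, 5.7 kcal/mol.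

Now go to the transition states and ask how far each bond has travelled. The bond orders are of Wiberg's kind, in the IAO basis, at B3LYP-D3(BJ)/def2-SVP. Where do the saddle points stand on their paths? The transition state is central in both paths.

Start with the methylene hydrogen path and the hydrogen in flight: H9-O1 has covered 48% of the way to its product bond order at the transition state of the methylene hydrogen path, and H9-C9 has covered 49% of the way to its product bond order. H9-C9 and H9-O1 are about equally far along at the transition state of the methylene hydrogen path. And the bond to nitrogen? C5-N8 has covered 37% of the way to its product bond order at the transition state of the methylene hydrogen path.

Turn to the methyl hydrogen path and ask the same questions. For its hydrogen, H6-O1 has covered 43% of the way to its product bond order at the transition state of the methyl hydrogen path, and H6-C6 has covered 45% of the way to its product bond order. At the transition state of the methyl hydrogen path, H6-C6 and H6-O1 are about equally far along. At the nitrogen, C5-N8 has covered 58% of the way to its product bond order at the transition state of the methyl hydrogen path.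

What about the set of three bonds as a whole, and their balance? The two paths are about the same in the mean share of their change in bond order that the three forming and breaking bonds have made and the synchronicity, all at the transition state. The difference to look at lies at the nitrogen: the share of its change in bond order that C5-N8 has made at the transition state of the methyl hydrogen path, 58%, is larger than that at the transition state of the methylene hydrogen path, 37%. Does the share of C5-N8 go along with the barrier here?

In this pair the lower barrier in electronic energy above the reactant at its lowest located minimum at ωB97M-V/def2-TZVP//B3LYP-D3(BJ)/def2-SVP in the gas phase goes with the smaller share of its change in bond order that C5-N8 has made at the transition state.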